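`CO[C:3](=[O:8])[CH-:5][N+:9]#[C:2]C(F)(F)F`

What goes along with the barrier when the group on C2 is swapped for another?

That is a good question, and it pays to take it slowly, starting from a drawing and keeping a finger on C2 the whole way. Here is one member, the trifluoromethyl one, written as a reaction: `CO[C:3](=[O:8])[CH-:5][N+:9]#[C:2]C(F)(F)F>>CO[c:3]1[o:8][c:2](C(F)(F)F)[n:9][cH:5]1`. Read the reactant from left to right. A methoxy group sits on C3, C3 carries the carbonyl oxygen O8, and C3 is joined to C5. C5 bears the formal negative charge and is joined to N9, which bears the formal positive charge, and N9 is triple-bonded to C2. Now trace the chain from O8 through C3, C5 and N9 to C2, and you see that its two ends are O8 and C2. One bond forms, C2-O8, and it closes the ring. In the same step, C3-O8 drops to a single bond, C2-N9 drops to a double bond and C5-C3 rises to a double bond. The product, `COc1cnc(C(F)(F)F)o1`, has a ring of five atoms. All twelve members of this series make that same ring by that same new bond.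

What differs from member to member, then? The group on C2 is the one thing that varies, and it stands directly on the atom that takes up the new bond. We can sort the twelve by reading the drawings. Five carry an open-chain group: trifluoromethyl, difluoromethyl, methoxymethyl, propyl and isopropyl, the last of them drawn as `CO[C:3](=[O:8])[CH-:5][N+:9]#[C:2]C(C)C`. Five carry a benzene ring: phenyl itself, then 4-fluorophenyl, 4-methoxyphenyl, 4-(methoxycarbonyl)phenyl and 4-acetylphenyl, each of these four with its extra group opposite the ring carbon that binds C2. The 4-acetylphenyl member, for instance, is `COC(=O)[CH-][N+]#Cc1ccc(C(C)=O)cc1`. The remaining two carry a ring with a second element in it, oxygen in 2-furyl and nitrogen in 3-pyridyl.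

That leaves two questions to put to the calculation, one at a time. Does the barrier go with the charge on C2 in the reactant? And does it go with the length of the forming bond at the transition state?

Take the charge to begin with. Throughout, charges are IAO charges and bond orders are Wiberg bond orders in the IAO basis, at B3LYP-D3(BJ)/def2-SVP. We meet C2 with a charge of -0.05 e at the reactant end of the path for the trifluoromethyl member, C2 with a charge of 0.00 e at the reactant end of the path for the methoxymethyl member and C2 with a charge of 0.04 e at the reactant end of the path for the isopropyl member. Next stand C2 with a charge of 0.02 e at the reactant end of the path for the 4-fluorophenyl member, C2 with a charge of 0.02 e at the reactant end of the path for the 4-methoxyphenyl member and C2 with a charge of -0.02 e at the reactant end of the path for the difluoromethyl member. Then there are C2 with a charge of -0.01 e at the reactant end of the path for the 2-furyl member, C2 with a charge of 0.05 e at the reactant end of the path for the propyl member and C2 with a charge of 0.05 e at the reactant end of the path for the 3-pyridyl member. Finally come C2 with a charge of 0.16 e at the reactant end of the path for the 4-(methoxycarbonyl)phenyl member, C2 with a charge of 0.05 e at the reactant end of the path for the phenyl member and C2 with a charge of 0.16 e at the reactant end of the path for the 4-acetylphenyl member.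

With those twelve values in front of us, we can bring in energies. From here on, unless something else is named, barriers are counted from the reactant at its lowest located minimum and given in electronic energy, in the gas phase, at ωB97M-V/def2-TZVP//B3LYP-D3(BJ)/def2-SVP. Across the series the barrier in electronic energy above the reactant at its lowest located minimum at ωB97M-V/def2-TZVP//B3LYP-D3(BJ)/def2-SVP in the gas phase goes down as the charge on C2 at the reactant end of the path goes up. As for the line itself, a line through the 12 members gives the barrier in electronic energy above the reactant at its lowest located minimum at ωB97M-V/def2-TZVP//B3LYP-D3(BJ)/def2-SVP in the gas phase a slope of -12.9 kcal/mol per e against the charge on C2 at the reactant end of the path, with r squared 0.74 and a scatter of 0.5 kcal/mol.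

A fair test of any line is to leave one member out and ask the line about it. A line against the charge on C2 at the reactant end of the path that was fitted without the 4-acetylphenyl member puts the barrier in electronic energy above the reactant at its lowest located minimum at ωB97M-V/def2-TZVP//B3LYP-D3(BJ)/def2-SVP in the gas phase of that member at 4.9 kcal/mol, which came out 0.1 kcal/mol too low.

Now for the barriers themselves, set side by side in pairs. For two of the open-chain groups, the barrier in electronic energy above the reactant at its lowest located minimum at ωB97M-V/def2-TZVP//B3LYP-D3(BJ)/def2-SVP in the gas phase for the trifluoromethyl member, 7.4 kcal/mol, and that for the methoxymethyl member, 7.3 kcal/mol, are about the same. Within the benzene family, the barrier in electronic energy above the reactant at its lowest located minimum at ωB97M-V/def2-TZVP//B3LYP-D3(BJ)/def2-SVP in the gas phase for the 4-fluorophenyl member, 7.2 kcal/mol, and that for the 4-methoxyphenyl member, 7.3 kcal/mol, are about the same. Pairing an open-chain group with a ring, the barrier in electronic energy above the reactant at its lowest located minimum at ωB97M-V/def2-TZVP//B3LYP-D3(BJ)/def2-SVP in the gas phase for the difluoromethyl member, 7.6 kcal/mol, and that for the 2-furyl member, 6.8 kcal/mol, are about the same. Setting propyl beside 3-pyridyl, the barrier in electronic energy above the reactant at its lowest located minimum at ωB97M-V/def2-TZVP//B3LYP-D3(BJ)/def2-SVP in the gas phase for the propyl member, 6.3 kcal/mol, and that for the 3-pyridyl member, 6.2 kcal/mol, are about the same. Back among the benzene rings, the barrier in electronic energy above the reactant at its lowest located minimum at ωB97M-V/def2-TZVP//B3LYP-D3(BJ)/def2-SVP in the gas phase for the 4-acetylphenyl member, 5.1 kcal/mol, is lower than that for the phenyl member, 6.2 kcal/mol. Two barriers remain. One is a barrier for the 4-(methoxycarbonyl)phenyl member of 5.1 kcal/mol in electronic energy above the reactant at its lowest located minimum at ωB97M-V/def2-TZVP//B3LYP-D3(BJ)/def2-SVP in the gas phase. The other is a barrier for the isopropyl member of 5.3 kcal/mol in electronic energy above the reactant at its lowest located minimum at ωB97M-V/def2-TZVP//B3LYP-D3(BJ)/def2-SVP in the gas phase.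

That brings us to the second question, and to the top of the climb. Where on the path does that top lie? The transition state is early in all twelve members. How far apart are the two ring-closing atoms at that point? In rising order of the length of C2-O8 at the transition state: the 2-furyl member, 2.07 Å; the difluoromethyl member, 2.17 Å, and the methoxymethyl member, 2.17 Å, and the propyl member, 2.19 Å, and the isopropyl member, 2.20 Å, and the trifluoromethyl member, 2.20 Å, about the same; the 4-(methoxycarbonyl)phenyl member, 2.25 Å, and the 4-acetylphenyl member, 2.25 Å, and the 4-methoxyphenyl member, 2.25 Å, and the 3-pyridyl member, 2.26 Å, and the 4-fluorophenyl member, 2.26 Å, and the phenyl member, 2.26 Å, about the same.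

Does the barrier go along with that distance?

Among the twelve members, in seventeen of the nineteen pairs that differ in both, the lower barrier in electronic energy above the reactant at its lowest located minimum at ωB97M-V/def2-TZVP//B3LYP-D3(BJ)/def2-SVP in the gas phase goes with the longer C2-O8 distance at the transition state, in the other two with the shorter; in fifteen further pairs the barrier differs though that distance does not.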